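`c1cc[n:1]cc1.CC[C@@H:2](C)[Cl:7]`

As drawn, C2 carries four groups: the chlorine Cl7, a methyl group, an ethyl group and one hydrogen. This makes it a secondary carbon and a stereocentre. N1 is the ring nitrogen of pyridine, with a ring carbon on either side and no substituent of its own. Both molecules are neutral.

What do the two molecules do to each other? Drawn in full, the step is `c1cc[n:1]cc1.CC[C@@H:2](C)[Cl:7]>>CC[C@H:2](C)[n+:1]1ccccc1.[Cl-:7]`. N1-C2 forms and C2-Cl7 breaks. The right-hand side holds a ring cation, with the positive charge drawn on N1, and a chloride anion. The step drawn here, read from left to right, is a Menshutkin-type alkylation of an azine at nitrogen by an alkyl halide.

How hard should this be? The forecaster pictured the nitrogen lone pair attacking C2 from the side opposite the chlorine. The forecaster reasoned that the methyl and ethyl groups on C2 would obstruct that approach and raise the barrier. It reasoned that chlorine would be a middling leaving group and pyridine a moderate nucleophile. It thought that the ring would spread the positive charge and so help the transition state a little. The forecaster concluded that the barrier would be the one expected of such a substrate in a polar aprotic medium.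

And how should the two sides compare? The forecaster reasoned that the new nitrogen-carbon bond and the solvation of chloride would roughly compensate the lost carbon-chlorine bond and the cost of separating charge. It expected the step to end below the separated neutral reactants.

How high is the saddle point, then? Unless something else is named, an energy here is an electronic energy at ωB97M-V/def2-TZVP on geometries from B3LYP-D3(BJ)/ma-def2-SVP (with p functions on hydrogen) in a conductor-like polarizable continuum model of acetonitrile, and a barrier is counted from the separated molecules; the geometries were optimised in that medium too. For the saddle point joining the two sides, the calculation has a barrier in electronic energy above the separated molecules at ωB97M-V/def2-TZVP//B3LYP-D3(BJ)/ma-def2-SVP (with p functions on hydrogen) in a conductor-like polarizable continuum model of acetonitrile that comes to 19.7 kcal/mol. The blind forecast of 27.0 kcal/mol for the barrier in electronic energy above the separated molecules at ωB97M-V/def2-TZVP//B3LYP-D3(BJ)/ma-def2-SVP (with p functions on hydrogen) in a conductor-like polarizable continuum model of acetonitrile lies 7.3 kcal/mol over the calculated value.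

From where else can the count begin? The two partners can first settle into a complex, the minimum at the reactant end of the path. The same saddle point then carries a barrier in electronic energy above the complex of the two partners at ωB97M-V/def2-TZVP//B3LYP-D3(BJ)/ma-def2-SVP (with p functions on hydrogen) in a conductor-like polarizable continuum model of acetonitrile that comes to 22.9 kcal/mol. The distance between the two zeros comes next. Counted from the complex of the two partners the barrier in electronic energy at B3LYP-D3(BJ)/ma-def2-SVP (with p functions on hydrogen) in a conductor-like polarizable continuum model of acetonitrile is 4.0 kcal/mol higher than counted from the separated molecules. One caution: in a basis of this size each partner borrows the other's basis functions once the two are close, which lowers the complex and the transition state by a few kcal/mol against the separated molecules (basis-set superposition).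

What do other levels of theory say about the same structures? Now the method changes while the geometries stay as they are. On the geometries optimised at B3LYP-D3(BJ)/ma-def2-SVP (with p functions on hydrogen), the saddle point's and those of the minima on both sides, the barrier in electronic energy above the separated molecules in a conductor-like polarizable continuum model of acetonitrile comes to 11.7 kcal/mol at B3LYP-D3(BJ)/ma-def2-SVP (with p functions on hydrogen), 19.2 kcal/mol at PBE0-D3(BJ)/def2-TZVP, 19.7 kcal/mol at ωB97X-D/def2-TZVP and 19.7 kcal/mol at ωB97M-V/def2-TZVP.

Where does the step lead? The last question is how the end of the path compares with its start. The step has a -15.8 kcal/mol reaction energy in electronic energy between the minima at the two ends of the path at ωB97M-V/def2-TZVP//B3LYP-D3(BJ)/ma-def2-SVP (with p functions on hydrogen) in a conductor-like polarizable continuum model of acetonitrile. The same minima show a -23.1 kcal/mol reaction energy in electronic energy between the minima at the two ends of the path at B3LYP-D3(BJ)/ma-def2-SVP (with p functions on hydrogen) in a conductor-like polarizable continuum model of acetonitrile. The two sides, with every molecule apart, show a -12.0 kcal/mol reaction energy in electronic energy between the separate, relaxed molecules of the two sides at ωB97M-V/def2-TZVP//B3LYP-D3(BJ)/ma-def2-SVP (with p functions on hydrogen) in a conductor-like polarizable continuum model of acetonitrile. The blind forecast of -5.0 kcal/mol for the reaction energy in electronic energy between the separate, relaxed molecules of the two sides at ωB97M-V/def2-TZVP//B3LYP-D3(BJ)/ma-def2-SVP (with p functions on hydrogen) in a conductor-like polarizable continuum model of acetonitrile lies 7.0 kcal/mol over the calculated value.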